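Which bonds have to be made and broken between the labelled atoms in `C[C@@:9]1(c2ccc([N+](=O)[O-])cc2)[CH:5]=[CH:2][O:4]1>>C/[C:9](c1ccc([N+](=O)[O-])cc1)=[CH:5]/[CH:2]=[O:4]`, and what margin does the computed barrier of this step call for on a further step of its class?

As drawn, from left to right, this step is a four-electron ring opening of a 2H-oxete.

The one bond to be broken is O4-C9, and no pair of atoms that is apart in the reactant has to be joined. The reactant holds a four-membered ring of C9, C5, C2 and O4, with a double bond between C5 and C2. C9 holds no hydrogen: besides its ring bonds to O4 and C5, it carries a methyl group and a para-nitrophenyl group, and it is drawn as a stereocentre. C5 and C2 carry one hydrogen each. The product is an open-chain unsaturated aldehyde. O4-C2 rises to a double bond. C2 is the aldehyde carbon of the product, and O4 is its carbonyl oxygen. C5-C9 rises to a double bond, and C2-C5 drops to a single bond. C9 now has three neighbours: the methyl carbon, the first carbon of the aryl ring and C5.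

Barriers are heights above the reactant at its lowest located minimum; the structures are the gas-phase ones throughout, and a solvent model is laid on them in single-point calculations; the barriers told here are electronic energies, all at B3LYP-D3(BJ)/def2-SVP. The barrier of this step is 20.5 kcal/mol in a conductor-like polarizable continuum model of acetonitrile, 20.8 kcal/mol in the SMD (solvation model based on density) continuum model of acetonitrile; the shift with the change of model is +0.3 kcal/mol. Taking the 318 counted steps of the class together, the shifts centre on a median of +0.3 kcal/mol, with eight of ten inside +0.1 kcal/mol to +0.5 kcal/mol; this step belongs to those counted and lies within that span. For a further step that belongs to this class, the estimate of the barrier in the SMD model of acetonitrile is the value in the conductor-like model of acetonitrile plus 0.3 kcal/mol, the margin being 0.2 kcal/mol (so far does the span reach from its median); the margin speaks of the shift alone and leaves open whether either model is right; the margin of this class is larger than half of its median shift (0.2 kcal/mol against 0.3 kcal/mol): in eight of ten counted steps the barrier shifts the same way, by +0.1 kcal/mol at one end and +0.5 kcal/mol at the other. Put to this step, the rule gives 20.5 kcal/mol plus 0.3 kcal/mol, or 20.8 kcal/mol: to the tenth the barrier computed in the SMD model of acetonitrile; with nothing added the gap would be 0.3 kcal/mol.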